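`Cl[C:6]1=[CH:5][CH2:2][C:4](=[O:3])[CH2:9]1>>[O+:3]#[C-:4].Cl[C:6]([CH:5]=[CH2:2])=[CH2:9]`

`c1cncc([C:6]2=[CH:5][CH2:2][C:4](=[O:3])[CH2:9]2)c1>>[O+:3]#[C-:4].c1cncc([C:6]([CH:5]=[CH2:2])=[CH2:9])c1`

As drawn, from left to right, either reaction is a cheletropic loss of carbon monoxide from a cyclic ketone to a diene.

One change separates the two structures: C6 carries a chlorine atom in the chloro member and a 3-pyridyl group in the 3-pyridyl member, that group being a six-membered ring with one nitrogen, bonded to C6 through a ring carbon. Everything else in the drawing is shared. Each reactant is a five-membered cyclic ketone, ring atoms running C4, C2, C5, C6, C9, with O3 double-bonded to C4, methylene groups at C2 and C9, and the ring double bond at C5-C6. Two bonds break in both members: C2-C4 and C9-C4. No bond forms between atoms that start apart. C4 leaves with O3 as one product, carbon monoxide. What stays is a four-carbon chain, C2, C5, C6, C9. In it C2-C5 rises to a double bond and C6-C9 rises to a double bond, while C5-C6 drops to a single bond; in the carbon monoxide, C4-O3 rises to a triple bond. Keep straight where the group sits: on C6, which keeps all its neighbours. C6 is next to C9, and C9 is one of the two atoms cut from C4. The other product is the diene, with the group on C6, an inner carbon of the chain.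

Both members' barriers are counted from the reactant at its lowest located minimum; every barrier below is an electronic energy in the gas phase; each structure is the one optimised at B3LYP-D3(BJ)/def2-SVP, whatever the level of its energy; gaps of 1.0 kcal/mol or less are left uncalled. At B3LYP-D3(BJ)/def2-SVP the calculation gives 53.4 kcal/mol for the chloro member and 54.7 kcal/mol for the 3-pyridyl member; the gap is 1.3 kcal/mol, and the lower barrier is the chloro member's. The chloro member's barrier stands at 55.8 kcal/mol and the 3-pyridyl member's at 56.3 kcal/mol at ωB97M-V/def2-TZVP; with 0.5 kcal/mol between the two, the barriers are too close to call. From B3LYP-D3(BJ)/def2-SVP to ωB97M-V/def2-TZVP the chloro member's barrier moves by +2.4 kcal/mol and the 3-pyridyl member's by +1.6 kcal/mol; the gap between the two, counted as the 3-pyridyl member's barrier less the chloro member's, changes from +1.3 kcal/mol to +0.5 kcal/mol, by 0.8 kcal/mol. Among 320 counted pairs that 264 reactions of the class form, a barrier's move has a median size of 2.5 kcal/mol, a gap's move one of 0.4 kcal/mol, and eight of ten gaps move by no more than 0.8 kcal/mol; among the 131 pairs with a called gap at B3LYP-D3(BJ)/def2-SVP the order is the same at ωB97M-V/def2-TZVP for 107, the other way round for none and too close to call for 24; the count takes in this pair too. Should a further pair of this class come up, the gap at B3LYP-D3(BJ)/def2-SVP stands for the gap at ωB97M-V/def2-TZVP, give or take 0.8 kcal/mol in eight cases of ten; against a gap's 0.4 kcal/mol, a barrier's own median move is 2.5 kcal/mol: twice as much or more; how true either level is lies outside these numbers. This pair's own move of the gap, 0.8 kcal/mol, lies within the 0.8 kcal/mol that covers eight cases of ten; the order of the two is called at B3LYP-D3(BJ)/def2-SVP and too close to call at ωB97M-V/def2-TZVP.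

How often such an estimate holds was counted on some computed cases of the class; for further cases it may hold less often.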